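Let us look at what sits around the reacting atoms in `C=CC[N+:7](=[CH2:4])[O-:1].CCO[C:8](C)=[CH2:2]>>C=CC[N:7]1[CH2:4][C@@:8](C)(OCC)[CH2:2][O:1]1`. C8 carries a methyl group and an ethoxy group, and its double-bond partner C2 is a plain methylene end. On the other molecule, C4 is also a methylene end, doubly bonded to the positively charged N7. That nitrogen also holds the negatively charged O1 and an allyl group. C4-C8 and O1-C2 are the two new bonds, and they close a five-membered ring through N7. C4-N7 drops to a single bond, and C8-C2 drops to a single bond.

The step drawn here, read from left to right, is a 1,3-dipolar cycloaddition of a nitrone to an alkene.

What would we expect from these structures? The forecaster reasoned that the ethoxy group on C8 should make C2 the electron-rich end of the alkene. It expected the easier pairing to put O1 on C8 and C4 on C2. The forecaster reasoned that the drawn pairing of C4 with C8 would work against that electronic preference. The forecaster also expected a cost from the quaternary centre forming at C8. The barrier should therefore stand above that of a well-matched pair. For the overall energy change, the forecaster thought that trading a carbon-carbon pi bond and a carbon-nitrogen pi bond for two single bonds should make the step strongly downhill. It expected the quaternary centre to take back part of that gain.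

We need a convention before any energy goes on the board: energies are given in electronic energy at ωB97M-V/def2-TZVP//B3LYP-D3(BJ)/def2-SVP in the gas phase and a barrier is counted from the separated molecules, unless something else is named. For the climb to the saddle point, the calculation finds a barrier that comes to 22.0 kcal/mol in electronic energy above the separated molecules at ωB97M-V/def2-TZVP//B3LYP-D3(BJ)/def2-SVP in the gas phase. The blind forecast of 18.0 kcal/mol for the barrier in electronic energy above the separated molecules at ωB97M-V/def2-TZVP//B3LYP-D3(BJ)/def2-SVP in the gas phase proved 4.0 kcal/mol too low.

We can also start the count elsewhere, at the complex of the two partners, the minimum at the reactant end of the path. From that minimum, the calculation has a barrier that comes to 25.3 kcal/mol in electronic energy above the complex of the two partners at ωB97M-V/def2-TZVP//B3LYP-D3(BJ)/def2-SVP in the gas phase. How far apart do the two zeros lie? Counted from the complex of the two partners the barrier in electronic energy at B3LYP-D3(BJ)/def2-SVP in the gas phase is 5.6 kcal/mol higher than counted from the separated molecules. The depth of the complex is no sharp number here: in a double-zeta basis close partners borrow each other's basis functions, and that lowers both the complex and the transition state by a few kcal/mol against the separated molecules.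

Now we return to the separated molecules, keep the same geometries and change only the method. On the geometries optimised at B3LYP-D3(BJ)/def2-SVP, the saddle point's and those of the minima on both sides, the barrier in electronic energy above the separated molecules in the gas phase comes to 16.2 kcal/mol at B3LYP-D3(BJ)/def2-SVP, 17.0 kcal/mol at M06-2X/6-31G(d), 15.3 kcal/mol at PBE0-D3(BJ)/def2-SVP, 23.9 kcal/mol at ωB97X-D/def2-TZVP and 22.0 kcal/mol at ωB97M-V/def2-TZVP. Taking the shifts in turn, with B3LYP-D3(BJ)/def2-SVP as the reference, M06-2X/6-31G(d)//B3LYP-D3(BJ)/def2-SVP moves the barrier, counted from the separated molecules, by no more than 0.8 kcal/mol, in electronic energy in the gas phase: the two values count as about the same. Next, with B3LYP-D3(BJ)/def2-SVP as the reference, PBE0-D3(BJ)/def2-SVP//B3LYP-D3(BJ)/def2-SVP moves the barrier, counted from the separated molecules, by no more than 0.9 kcal/mol, in electronic energy in the gas phase: the two values count as about the same. Then, with B3LYP-D3(BJ)/def2-SVP as the reference, ωB97X-D/def2-TZVP//B3LYP-D3(BJ)/def2-SVP gives a barrier, counted from the separated molecules, that is 7.7 kcal/mol higher, in electronic energy in the gas phase.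

Where does the step lead? The computed path has a reaction energy of -15.2 kcal/mol in electronic energy between the minima at the two ends of the path at B3LYP-D3(BJ)/def2-SVP in the gas phase. It also has a reaction energy of -20.9 kcal/mol in electronic energy between the minima at the two ends of the path at ωB97M-V/def2-TZVP//B3LYP-D3(BJ)/def2-SVP in the gas phase. The step shows a reaction energy of -28.3 kcal/mol in electronic energy between the separate, relaxed molecules of the two sides at ωB97M-V/def2-TZVP//B3LYP-D3(BJ)/def2-SVP in the gas phase. The blind forecast of -32.0 kcal/mol for the reaction energy in electronic energy between the separate, relaxed molecules of the two sides at ωB97M-V/def2-TZVP//B3LYP-D3(BJ)/def2-SVP in the gas phase proved 3.7 kcal/mol too low.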